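Start with the groups at the reacting atoms, read straight off the drawing: `C[Si](C)(C)Oc1ccc[c:3]([N+:5]#[C-:8])c1>>C[Si](C)(C)Oc1ccc[c:3]([C:8]#[N:5])c1`. The molecule on the left has one benzene ring of six carbons, with two groups on it. One of them is the isocyano group: C3 is the ring carbon that bears it, N5 is the atom bonded to C3, and C8 is the terminal atom. N5 carries the formal plus charge, C8 carries the formal minus charge, and a triple bond joins these two atoms. The other group is the trimethylsilyloxy group: an oxygen on the ring, a silicon on that oxygen, three methyl groups on the silicon. It stands meta to C3, with one hydrogen-bearing ring carbon between C3 and the carbon that holds the oxygen. Both ring neighbours of C3 bear hydrogen. The ring has four such hydrogens altogether. On the right, the same ring and the same trimethylsilyloxy group are drawn, and C3 now bears the cyano group, with C8 bonded to C3 and N5 terminal. The formal charges are gone from the drawing.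

As drawn, from left to right, this step is a rearrangement of an isocyanide to a nitrile.

Now the bookkeeping, atom by atom. Two bonds change, and C3 is an end of both. C3-C8 forms. C3-N5 breaks. C8 starts with a single neighbour, N5, and ends with two, N5 and C3. N5 starts with two neighbours, C3 and C8, and ends with one, C8. The two atoms of the group stay bonded to each other, drawn as a triple bond on both sides, while their attachment to the ring passes from one end of the pair to the other. Seen from the ring, the atom on C3 is a nitrogen on the left and a carbon on the right. One molecule goes in and one comes out, and no atom enters or leaves. No hydrogen moves. The oxygen, the silicon and the three methyl groups carry the same bonds on both sides, and the carbon holding the oxygen lies two ring bonds from C3 on the left and on the right alike.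

How far a bond has come means the share that it has made of its change in Wiberg bond order between the path's two ends; energies are electronic, at B3LYP-D3(BJ)/def2-SVP, in the gas phase, counted from the minimum at the reactant end of the path. The barrier comes to 42.1 kcal/mol, the reaction energy to -19.3 kcal/mol. The saddle point has C3-C8 at 1.64 Å (bond order 0.69) and C3-N5 at 1.79 Å (bond order 0.44). 61%: so far, on the mean, the two forming and breaking bonds have come at the saddle point; over 195 steps of the class, computed alike, the median is 61%, and the middle eight tenths run from 53% to 62%: this step lies at that median. Beside two other classes computed alike, from the most downhill on, each with its median reaction energy and the median of how far the bonds have come at its saddle points: a 1,3-dipolar cycloaddition of an azomethine imine to an alkyne, 57 steps: -58.7 kcal/mol, 24%; this step's class, 195 steps: -19.3 kcal/mol, 61%; a [1,7]-sigmatropic hydrogen shift, 67 steps: -3.7 kcal/mol, 49%. Eight of ten or more of the steps of this step's class keep within 8 points of its median; allow for as much on a next step of the class.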